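Student: In `c1csc([C:6]#[N+:4][O-:9])c1.CCC[CH:1]=[CH2:2]>>CCC[C@H:1]1[O:9][N:4]=[C:6](c2cccs2)[CH2:2]1`, what happens to the bonds, and how high is the climb?

Tutor: Start with the labels. Two bonds have to form, C6-C2 and O9-C1, and in the product they close a ring of five atoms: O9, N4, C6, C2 and C1. C2-C1 drops to a single bond. C6-N4 is drawn triple on the left and double on the right. No pair of bonded atoms comes apart in the drawing.

As drawn, from left to right, this step is a 1,3-dipolar cycloaddition of a nitrile oxide to an alkene. Partner A is `[O-:9][N+:4]#[C:6]c1cccs1`, which bears N4, C6 and O9, and partner B is `[CH2:2]=[CH:1]CCC`, which bears C1 and C2.

Now look at what sits on the reacting atoms. C6 carries a five-membered ring with sulfur in it, C1 carries a propyl chain, and C2 is a methylene end. Three questions stand open. Which partner gives electrons to the other? How far have the new bonds come at the transition state? How high is the climb, and where does the step end?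

For the electrons, compare the two possible orbital pairings. The gap from the HOMO of partner A to the LUMO of partner B at B3LYP-D3(BJ)/def2-SVP, 6.7 eV, is larger than the gap from the HOMO of partner B to the LUMO of partner A at B3LYP-D3(BJ)/def2-SVP, 5.3 eV. A word on the charges and bond orders that come next: bond orders are Wiberg bond orders in the IAO basis and charges are IAO charges, at B3LYP-D3(BJ)/def2-SVP. In the calculation, partner B has given up 0.06 e of charge at the transition state.

Now the contacts that close the ring. The optimised structure has 2.22 Å for C6-C2 and 2.39 Å for O9-C1 at the transition state, and the product end of the path has a C6-C2 distance of 1.51 Å at the product end of the path and an O9-C1 distance of 1.46 Å. In terms of bond order, the bond order of C6-C2 at the transition state, 0.29, is larger than that of O9-C1, 0.20, and on average the two forming bonds stand at 25% of their change in bond order at the transition state. The bonds already in place stand at a bond order of 2.04 for C6-N4, a bond order of 1.67 for C2-C1 and a bond order of 1.41 for O9-N4. Along the way, the path has a single stage, and the transition state is early.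

That leaves the energies. Here, unless the sentence names something else, read every energy as electronic energy at PBE0-D3(BJ)/def2-SVP on geometries from B3LYP-D3(BJ)/def2-SVP in the gas phase and every barrier as measured from the complex of the two partners. The climb comes out as a 14.4 kcal/mol barrier at PBE0-D3(BJ)/def2-SVP//B3LYP-D3(BJ)/def2-SVP in the gas phase, in electronic energy, above the complex of the two partners. The step ends with a reaction energy of -47.0 kcal/mol at PBE0-D3(BJ)/def2-SVP//B3LYP-D3(BJ)/def2-SVP in the gas phase, in electronic energy, between the minima at the two ends of the path.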